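Here is the problem on the board: `CC(=O)[N:6]=[C:4]=O.[H][H]>>CC(=O)[NH:6][CH:4]=O`. How high is the barrier for adding dihydrogen across the nitrogen-carbon double bond of the isocyanate group, and is the transition state early, central or late? On the convention for the answer: unless something else is named, an energy here is an electronic energy at B3LYP-D3/TZVP in the gas phase, and a barrier is counted from the separate reactants, each as the data set optimised it on its own. The RGD1 data set reports no path followed from this saddle point at a DFT level; it assigned the saddle point to this reaction with a trained classifier; the energies, at B3LYP-D3/TZVP, are the set's own, and the bond orders and charges are ours, at B3LYP-D3(BJ)/def2-SVP on the set's geometries.

We begin with what the drawing tells us. One reactant carries an acetyl group on N6, and N6 is double-bonded to C4, which in turn is double-bonded to its oxygen. The other reactant is dihydrogen, Ha bonded to Hb. In the product N6 bears Ha, C4 bears Hb, and the oxygen on C4 remains a carbonyl oxygen. So three bonds are exchanged. C4-Hb forms. N6-Ha forms. Ha-Hb breaks. Between N6 and C4 the drawn double bond drops to a single bond. The four reacting atoms N6, C4, Hb and Ha form a ring of four atoms at the saddle point.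

What do we have to decide, then? How stretched is the dihydrogen at the saddle point, and how close are its two atoms to their new partners? For the geometry the calculation gives lengths of 1.48 Å for C4-Hb and 1.40 Å for N6-Ha and 0.99 Å for Ha-Hb at the transition state.

Distances alone do not tell us how much bonding has changed, so we turn to bond orders, and we fix our terms: by bond order is meant the Wiberg bond order in the IAO basis, by charge the IAO charge, at B3LYP-D3(BJ)/def2-SVP on the data set's geometries. How far has each of the three bonds come? The calculation finds that Ha-Hb has made 65% of its change in bond order at the transition state. For the two new bonds it finds that C4-Hb has made 43% of its change in bond order, and that N6-Ha has made 36% of its change in bond order. How does the breaking bond stand against each forming one? We get that Ha-Hb is further along than C4-Hb at the transition state, and that at the transition state, Ha-Hb is further along than N6-Ha. And the bond inside the isocyanate group? The calculation gives N6-C4 with a bond order of 1.45 at the transition state.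

Where does that place the saddle point between the two sides? On average, the three forming and breaking bonds have made 48% of their change in bond order on average, and the saddle point is central.

Now the energies. What does it cost to reach this four-membered arrangement? The calculation gives a barrier in electronic energy at B3LYP-D3/TZVP in the gas phase (above the separate reactants, each as the data set optimised it on its own) that comes to 61.0 kcal/mol. What does the addition return once both new bonds are made? We find a reaction energy of -26.6 kcal/mol in electronic energy at B3LYP-D3/TZVP in the gas phase (between the molecules of the two sides, each as the data set optimised it on its own). And for the way back, the calculation gives an 87.6 kcal/mol reverse barrier in electronic energy at B3LYP-D3/TZVP in the gas phase (above the product as the data set optimised it on its own).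

Answer: a barrier of 61.0 kcal/mol in electronic energy at B3LYP-D3/TZVP in the gas phase (above the separate reactants, each as the data set optimised it on its own); a central transition state.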